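In `O=[C:4]([NH2:6])[CH:2]1CC1>>C1C[CH2:2]1.O=[C:4]=[NH:6]`, the bond C2-H6 has to be made and the bonds N6-H6 and C4-C2 have to be broken, while N6-C4 rises to a double bond. A class here gathers steps in which the same bonds change; in this step a carbon-hydrogen bond forms, a carbon-carbon bond breaks, a hydrogen-nitrogen bond breaks and a carbon-nitrogen single bond becomes a double bond; its fellow members are steps that start from one molecule, from two public data sets, recomputed here. Membership goes by the changing bonds and by which of them share an atom, not by what else the molecule bears; the largest member has 9 non-hydrogen atoms. The reactant, `[NH2:6][C:4](=O)[CH:2]1CC1`, is cyclopropanecarboxamide, a primary amide on a ring of three carbons. C2 is the ring carbon that carries the amide group: it bears one hydrogen and is bonded to the two ring methylene carbons and to C4. C4 is the carbonyl carbon, with a double bond to the unlabelled oxygen and single bonds to C2 and N6. N6 is the amide nitrogen and carries two hydrogens, of which H6 is the one that passes to C2. At the saddle point the reacting atoms C2, C4, N6 and H6 form a ring of four atoms. The products are two separate molecules, cyclopropane, `C1C[CH2:2]1`, and isocyanic acid, `[NH:6]=[C:4]=O`. In cyclopropane, C2 now bears two hydrogens, the former H6 being the new one, in place of the carbonyl carbon. In isocyanic acid, C4 bears double bonds to oxygen and to N6 and has just these two neighbours, and N6 bears one hydrogen. Every species drawn is neutral, with a formal charge on none of its atoms. Measured from the minimum at the reactant end of the path, the two barriers share one level, B3LYP-D3(BJ)/def2-SVP in the gas phase, which also gave geometries and harmonic frequencies; in this class one molecule passes through the saddle point. Zero-point energy is what a molecule's vibrations keep at absolute zero; a barrier takes in its change from starting point to saddle point. For this step the calculation gives 77.0 kcal/mol in electronic energy and 72.5 kcal/mol with zero-point energy: its correction is -4.5 kcal/mol. Among 163 steps of this class the correction runs from -6.6 kcal/mol to -3.5 kcal/mol in four cases of five, with -5.1 kcal/mol as its median; the step told here lies inside that range. With only the electronic barrier of a further step in hand: take off 5.1 kcal/mol, keep 1.6 kcal/mol as margin; at least four of five counted steps lay inside. 77.0 kcal/mol less 5.1 kcal/mol leaves 71.9 kcal/mol; computed: 72.5 kcal/mol; the gap, 0.6 kcal/mol, lies inside the margin.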